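On seeing the two structures, the forecaster thought of a formal two-plus-two addition of a carbonyl group across a triple bond. Partner A is `C[C:7](=[O:2])O`, which bears O2 and C7, and partner B is `C[C:4]#[C:8]N`, which bears C4 and C8. Reading the drawings: C7 carries a methyl group, a hydroxyl group and O2, while C4 and C8 are the two ends of the triple bond, with a methyl group on C4 and an amino group on C8. In the product, C7-C4 and O2-C8 are new bonds, and the ring that closes holds four atoms: C7, C4, C8 and O2. C7-O2 drops to a single bond, and C8-C4 drops to a double bond.

Now the reasoning I want to keep. The forecaster reasoned that the amino group on C8 would push electron density onto C4. It concluded that C4 would be the nucleophilic end of the triple bond and that C8 would be the electrophilic end. The carbonyl group should be polarized the opposite way, with C7 electrophilic and O2 nucleophilic. The forecaster assumed that the hydroxyl group on C7 would keep that carbon electrophilic. The forecaster pictured C7-C4 as substantially formed at the saddle point, and it pictured O2-C8 as barely begun. The forecaster concluded that the transition state would be central overall. Closing a four-membered ring on such a carbonyl should cost real energy, but the polar match should keep the barrier under that of an unpolarized addition. The forecaster guessed one figure for that barrier and one length for each forming bond, with O2-C8 the longer of the two.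

On to the calculation. The optimised saddle point has a single imaginary frequency of 764i cm-1, and the path runs in one stage. How high is the climb? Energies are given in electronic energy at ωB97M-V/def2-TZVP//B3LYP-D3(BJ)/def2-SVP in the gas phase, unless something else is named, and a barrier is counted from the complex of the two partners. Keeping the structures of the saddle point and of the minima on both sides as B3LYP-D3(BJ)/def2-SVP gave them, the barrier in electronic energy above the complex of the two partners in the gas phase is 48.1 kcal/mol at B3LYP-D3(BJ)/def2-SVP, 49.5 kcal/mol at M06-2X/def2-TZVP and 46.4 kcal/mol at ωB97M-V/def2-TZVP. The blind forecast of 28.0 kcal/mol for the barrier in electronic energy above the complex of the two partners at ωB97M-V/def2-TZVP//B3LYP-D3(BJ)/def2-SVP in the gas phase came out 18.4 kcal/mol too low.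

What does each partner pay to reach the saddle-point geometry? Reshaping partner A takes 35.3 kcal/mol of electronic energy to distort partner A into its transition-state shape at B3LYP-D3(BJ)/def2-SVP in the gas phase. Partner B needs 14.6 kcal/mol of electronic energy to distort partner B into its transition-state shape at B3LYP-D3(BJ)/def2-SVP in the gas phase. With both in those shapes, the calculation has an electronic interaction energy of -4.6 kcal/mol between the two distorted partners at the transition state at B3LYP-D3(BJ)/def2-SVP in the gas phase. The whole step closes with a reaction energy of -7.1 kcal/mol in electronic energy between the minima at the two ends of the path at ωB97M-V/def2-TZVP//B3LYP-D3(BJ)/def2-SVP in the gas phase.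

Now the ring atoms at the saddle point. On the carbon side the optimised structure has C7-C4 measuring 1.71 Å at the transition state. The forecast of 2.05 Å for C7-C4 came out 0.34 Å too long. On the oxygen side the geometry has O2-C8 measuring 2.24 Å. The forecast of 2.45 Å for O2-C8 came out 0.21 Å too long. For comparison, the finished ring has C7-C4 measuring 1.51 Å at the product end of the path and O2-C8 measuring 1.38 Å.

Next the frontier orbitals of the partners. Partner A has the HOMO of partner A at -7.5 eV at B3LYP-D3(BJ)/def2-SVP and the LUMO of partner A at 0.2 eV at B3LYP-D3(BJ)/def2-SVP. Partner B has the HOMO of partner B at -5.6 eV at B3LYP-D3(BJ)/def2-SVP and the LUMO of partner B at 1.3 eV at B3LYP-D3(BJ)/def2-SVP. The gap from the HOMO of partner B to the LUMO of partner A at B3LYP-D3(BJ)/def2-SVP, 5.8 eV, is smaller than the gap from the HOMO of partner A to the LUMO of partner B at B3LYP-D3(BJ)/def2-SVP, 8.8 eV.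

For the electron count and the bonds, by bond order is meant the Wiberg bond order in the IAO basis, by charge the IAO charge, at B3LYP-D3(BJ)/def2-SVP. Partner B has given up 0.48 e of charge at the transition state, and partner A has taken up 0.48 e of charge at the transition state. Atom by atom, the carbonyl oxygen starts the path with -0.44 e on O2 at the reactant end of the path and reaches -0.71 e on O2 at the transition state. Its new neighbour starts with 0.04 e on C8 at the reactant end of the path and reaches 0.23 e on C8 at the transition state. The carbonyl carbon starts with 0.54 e on C7 at the reactant end of the path and reaches 0.50 e on C7 at the transition state. The methyl-bearing alkyne carbon starts with -0.16 e on C4 at the reactant end of the path and reaches -0.06 e on C4 at the transition state.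

Bond orders at the saddle point: the optimised structure has C7-C4 with a bond order of 0.64 and O2-C8 with a bond order of 0.11. The carbonyl and the triple bond appear as C7-O2 with a bond order of 1.28 and C8-C4 with a bond order of 1.96. How far have the forming bonds come? C7-C4 stands at 66% of its change in bond order, and O2-C8 stands at 11% of its change in bond order. The two forming bonds have made 39% of their change in bond order on average. The blind forecast that the transition state would be central does not hold: the saddle point is early.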